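Which bonds have to be made and broken in `C[C@@H:1]1[C:8](Cl)=[CH:4][CH2:6][S:7]1(=O)=O>>C/[CH:1]=[C:8](\Cl)[CH:4]=[CH2:6].O=[S:7]=O`? Two have to break: C1-S7 and C6-S7, the two links from sulfur to carbon. And what has to be made? No pair of atoms gains a bond it lacks as drawn, so the rest of the change lies in the double bonds. C1-C8 rises to a double bond, C4-C6 rises to a double bond, and C8-C4 drops to a single bond.

Now you read the reactant atom by atom. It holds a ring of five atoms, and going round it you meet S7, C1, C8, C4 and C6, with C6 joined back to S7. C1 carries a hydrogen and a methyl group and is a stereocentre. C8 carries the chlorine and is joined to C4 by the double bond of the ring. C4 has one hydrogen, and C6 is a methylene group. S7 bears two oxygens, each by a double bond.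

What comes out at the end? Take S7 away with its two oxygens and you have sulfur dioxide. What remains is an open chain of four carbons, C1, C8, C4 and C6, a diene with C6 as its methylene end. One ring has become two molecules. The stereocentre at C1 is gone, and as drawn the methyl group and the chlorine stand cis across C1-C8.

How high is the barrier to this loss of sulfur dioxide? No structure was relaxed in a solvent: each number there rests on single points at the gas-phase geometries and is set against the gas phase; energies are electronic, at B3LYP-D3(BJ)/def2-SVP, the barrier counted from the minimum at the reactant end of the path; 0.5 kcal/mol or less counts as about the same. The calculation gives this step a barrier of 19.2 kcal/mol in the gas phase. S7 is the atom that loses both its carbon neighbours in this one step. With the conductor-like model, acetonitrile raises the barrier by 0.7 kcal/mol; toluene raises it by 0.4 kcal/mol: the second counts as about the same as in the gas phase. The ring of the reactant opens on both sides of S7. With SMD, acetonitrile raises the barrier by 0.6 kcal/mol; toluene raises it by 0.3 kcal/mol: the second counts as about the same as in the gas phase. The conductor-like model and SMD lie within 0.5 kcal/mol of each other in the barrier, for each solvent. By charge is meant the IAO charge. The labelled atoms are the carbons C1, C8, C4 and C6 and the sulfur S7; at them C1-S7 and C6-S7 break, C1-C8 and C4-C6 rise to double bonds, and C8-C4 drops to a single bond. The labelled atoms bear 0.60 e less charge, whatever its sign, at the transition state than at the reactant end of the path. Take 100 steps computed alike whose labelled atoms bear over 0.10 e less charge, signs aside, at the transition state: acetonitrile in the conductor-like model lowers the barrier in 31 of them, leaves it about the same in 37 and raises it in 32; this step is among the 32 with the higher barrier; in SMD acetonitrile raises this step's barrier. On the same geometries the more reliable ωB97M-V/def2-TZVP gives this step a gas-phase barrier of 32.8 kcal/mol.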